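What does the barrier of this boron step come to in two kinds of calculation, and what do I allow for on a next step of its class?

Let us begin with the groups on the reacting atoms, in the step as drawn: `CO[B:2](OC)[C:3](C)(C)[C:6](CC#N)=[O:5]>>CO[B:2](OC)[O:5][C:6](CC#N)=[C:3](C)C`. Boron B2 carries two methoxy groups, and its third bond goes to C3. C3 bears two methyl groups and is bonded to the carbonyl carbon C6. C6 carries O5 by a double bond, and its remaining substituent is a cyanomethyl group, a methylene carbon joined to the cyano group. The reactant is a ketone with a dimethoxyboryl group on its alpha carbon. As drawn, from left to right, this step is a 1,3-shift of boron from carbon to oxygen in an alpha-boryl ketone. In this step B2-C3 breaks and B2-O5 forms. C6-O5 drops to a single bond, and C3-C6 rises to a double bond. What is new in the product is an oxygen bridge from boron to carbon: B2 now bears three oxygen atoms, and C3, free of boron, is an alkene carbon. Both barriers are electronic energies in the gas phase, counted from the reactant at its lowest located minimum, on geometries from B3LYP-D3(BJ)/def2-SVP. This step's barrier is 26.6 kcal/mol at B3LYP/def2-SVP and 29.1 kcal/mol at B3LYP-D3(BJ)/def2-SVP: it moves by +2.5 kcal/mol. Of its class 88 steps are computed alike: for them that move has a median of +0.9 kcal/mol, and eight of ten lie between 0.0 kcal/mol and +2.4 kcal/mol: this step lies over the upper end of that span. In size the class's median move, +0.9 kcal/mol, stays under the allowance, so the allowance matters more; the class's median added to the barrier at B3LYP/def2-SVP estimates the barrier at B3LYP-D3(BJ)/def2-SVP for a next step computed alike, 1.5 kcal/mol being the allowance: of the steps counted, eight of ten or more bear that out. Left as it stands, this step's 26.6 kcal/mol at B3LYP/def2-SVP lies 2.5 kcal/mol from its barrier at B3LYP-D3(BJ)/def2-SVP; adding the median gives 27.5 kcal/mol and leaves 1.6 kcal/mol: outside the allowance. The 88 steps counted include this step.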